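How do I read this pairing of a ketene and an aldehyde, and how high is its barrier?

Start with the groups on the labelled atoms in the reaction as drawn: `CO[CH:7]=[C:6]=O.FC(F)(F)c1cccc([CH:1]=[O:5])c1>>CO[C@H:7]1[C:6](=O)[O:5][C@@H:1]1c1cccc(C(F)(F)F)c1`.

The step drawn here, read from left to right, is a [2+2] cycloaddition of a ketene with a carbonyl compound to a beta-lactone.

Look at the ketene on the left. C7, C6 and the ketene oxygen stand in a row, joined by two double bonds. C7 carries a methoxy group, attached through its oxygen, and one hydrogen. C6 carries no hydrogen and no group of its own: C7 and the ketene oxygen are its only neighbours.

Now the aldehyde on the right. Its carbonyl carbon, C1, carries one hydrogen and is joined to a benzene ring. O5 is the carbonyl oxygen, double-bonded to C1 and bearing nothing else. A trifluoromethyl group stands meta to C1 on the benzene ring, so one ring carbon lies between the two substituted ring carbons. The methoxy group and the trifluoromethyl group take no part in the bond changes.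

Next, the bonds. C7-C1 forms, joining the methoxy-bearing carbon of the ketene to the aldehyde carbon. C6-O5 forms, joining the central ketene carbon to the aldehyde oxygen. Each molecule also gives up a double bond: C7-C6 drops to a single bond, and C1-O5 drops to a single bond. No bond breaks.

The product holds a new four-membered ring made of C1, O5, C6 and C7. C6 is now a ring carbonyl carbon, C7 bears the methoxy group and a hydrogen, and C1 bears the aryl ring and a hydrogen, with C7 and C1 drawn as stereocentres.

B3LYP-D3(BJ)/def2-SVP, gas phase, for energies, geometries and harmonic frequencies alike; in this class two molecules meet at the saddle point, and both barriers count from the separated molecules.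

Vibrations keep half a quantum each even at absolute zero: the zero-point energy; its change on the way to the saddle point goes into the barrier.

This reaction's barrier: 5.7 kcal/mol in electronic energy, 7.2 kcal/mol with zero-point energy; the correction is +1.5 kcal/mol.

Four in five of 380 counted reactions of the class show a correction from +1.2 kcal/mol to +1.9 kcal/mol, median +1.6 kcal/mol.

Among these reactions a correction of +1.6 kcal/mol brought the electronic barrier to the one with zero-point energy, within a margin of 0.4 kcal/mol, in at least four cases in five.

5.7 kcal/mol plus 1.6 kcal/mol makes 7.3 kcal/mol; computed: 7.2 kcal/mol; the gap, 0.1 kcal/mol, lies inside the margin.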